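When one saddle point can be quoted as several numbers, which one is the barrier of this step?

Let us start from the drawing, before any energy: `Brc1ccc(/[C:3]([CH3:1])=[CH:6]/[CH:5]=[O:9])cc1>>Brc1ccc([C:3](=[CH2:1])/[CH:6]=[CH:5]\[OH:9])cc1`. C1 is a methyl carbon on C3, and C3 also carries the bromophenyl ring. C3 is double-bonded to C6, and C6 is joined to C5, an aldehyde carbon that bears O9. H1 starts as one of the methyl hydrogens. On the way to the product, H1-C1 breaks and H1-O9 forms. C1-C3 rises to a double bond, C6-C5 rises to a double bond, C3-C6 drops to a single bond and C5-O9 drops to a single bond.

As drawn, from left to right, this step is a [1,5] sigmatropic shift of hydrogen from a methyl group, cis to the carbonyl group, to the oxygen of an enone or enal, giving a dienol.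

Before any calculation, what could one say? The forecaster reasoned that the cost would lie in stretching a strong carbon-hydrogen bond, which it mistook for an unactivated one though the bond is allylic, while the new oxygen-hydrogen bond was only partly formed. It expected a further cost from bending the chain until C1 and O9 came within reach of one hydrogen. The bromophenyl group should leave the barrier about where a plain methyl enal would have it. For the end of the step, the forecaster reasoned that a strong carbonyl double bond would be traded for a weaker carbon-carbon double bond. It expected the extended conjugation of the dienol to win back part of that cost, and it expected the step to end uphill all the same.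

Now to the numbers, with one convention first: energies are given in electronic energy at ωB97M-V/def2-TZVP//B3LYP-D3(BJ)/def2-SVP in the gas phase and a barrier is counted from the reactant at its lowest located minimum, unless something else is named. Our starting figure for the step is a 28.1 kcal/mol barrier at ωB97M-V/def2-TZVP//B3LYP-D3(BJ)/def2-SVP in the gas phase, in electronic energy, above the reactant at its lowest located minimum.

The blind forecast of 39.0 kcal/mol for the barrier in electronic energy above the reactant at its lowest located minimum at ωB97M-V/def2-TZVP//B3LYP-D3(BJ)/def2-SVP in the gas phase turned out 10.9 kcal/mol too high.

That figure is the bare electronic energy, and the other kinds of energy go on from it. Zero-point energy is the vibrational energy that a molecule retains even in its lowest vibrational state. With that term included, the calculation has a 25.5 kcal/mol barrier at ωB97M-V/def2-TZVP//B3LYP-D3(BJ)/def2-SVP in the gas phase, in electronic energy with zero-point energy, above the reactant at its lowest located minimum. Enthalpy is the next kind, with a 24.8 kcal/mol barrier at ωB97M-V/def2-TZVP//B3LYP-D3(BJ)/def2-SVP in the gas phase, in enthalpy, above the reactant at its lowest located minimum. Free energy brings a 26.5 kcal/mol barrier at ωB97M-V/def2-TZVP//B3LYP-D3(BJ)/def2-SVP in the gas phase, in free energy (harmonic, 1 atm), above the reactant at its lowest located minimum. A change of standard state brings a 26.5 kcal/mol barrier at ωB97M-V/def2-TZVP//B3LYP-D3(BJ)/def2-SVP in the gas phase, in free energy (harmonic, 1 M), above the reactant at its lowest located minimum. Now take the treatment of the low modes, which gives a 26.4 kcal/mol barrier at ωB97M-V/def2-TZVP//B3LYP-D3(BJ)/def2-SVP in the gas phase, in free energy (low modes after Grimme, 1 atm), above the reactant at its lowest located minimum. The same treatment at the other standard state gives a 26.4 kcal/mol barrier at ωB97M-V/def2-TZVP//B3LYP-D3(BJ)/def2-SVP in the gas phase, in free energy (low modes after Grimme, 1 M), above the reactant at its lowest located minimum.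

From where is all this counted? So far every value has stood on the reactant at its lowest located minimum. The minimum at the reactant end of the path is a starting point of its own, and from it the climb comes out as a 28.0 kcal/mol barrier at ωB97M-V/def2-TZVP//B3LYP-D3(BJ)/def2-SVP in the gas phase, in electronic energy, above the minimum at the reactant end of the path.

Last, where does the step lead? It ends at the dienol. The step has a 7.6 kcal/mol reaction energy at ωB97M-V/def2-TZVP//B3LYP-D3(BJ)/def2-SVP in the gas phase, in electronic energy, between the minima at the two ends of the path. It also has a 7.5 kcal/mol reaction energy at ωB97M-V/def2-TZVP//B3LYP-D3(BJ)/def2-SVP in the gas phase, in electronic energy, between the reactant and the product, each at its lowest located minimum. A third figure is a 10.0 kcal/mol reaction energy at B3LYP-D3(BJ)/def2-SVP in the gas phase, in electronic energy, between the minima at the two ends of the path.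

The blind forecast of 10.0 kcal/mol for the reaction energy in electronic energy between the reactant and the product, each at its lowest located minimum at ωB97M-V/def2-TZVP//B3LYP-D3(BJ)/def2-SVP in the gas phase turned out 2.5 kcal/mol too high.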